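On seeing the structures, the forecaster thought of two separated charges. The reaction as drawn is `O=C([C@]1(NC(CC[C@@H](C(O1)=O)[NH2+:1][C@@:4](OC(C)(C)C)([O-:5])Oc1ccccc1)=O)C)C1=C(O)[C@H](OC)CC[C@@]1(O)C.[O:3]=[c:2]1cccc[nH:8]1>>c1ccccc1O[C@@:4](OC(C)(C)C)([NH:1][C@H]1CCC(=O)N[C@](C)(C(C2=C([C@H](OC)CC[C@]2(C)O)O)=O)OC1=O)[OH:5].[c:2]1([OH:3])cccc[n:8]1`. In kind, the step is a proton relay via 2-pyridone that turns a zwitterionic tetrahedral adduct into the neutral one. On the left, N1 of the substrate carries H1 and a formal positive charge, and O5 carries a formal negative charge. Both N1 and O5 are bonded to C4, which also bears a phenoxy group and a tert-butoxy group. In the pyridone, the ring atom N8 carries H8, and C2 bears the carbonyl oxygen O3. On the right, O5 carries the former H8, O3 carries the former H1, and neither N1 nor O5 bears a formal charge. Two bonds form, O5-H8 and H1-O3, and two break, N1-H1 and N8-H8.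

The forecaster reasoned that such charges would be very unfavourable in the gas phase. The forecaster judged the alkoxide to be further destabilised by the lone pairs around a carbon with three oxygens, probably mistakenly, since the other oxygens on balance stabilise it by withdrawing electron density. In the forecaster's view, the reactant should then be a shallow minimum high in energy. The forecaster expected the step to be strongly downhill even with the supposed cost of the hydroxypyridine tautomer, mistaking it for the less stable form, though in the gas phase it is slightly more stable than the pyridone. The barrier should then be paid mostly for tightening the ring of atoms and moving the heavy atoms.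

The forecaster pictured the pyridone as a shuttle serving both ends of the adduct. Its ring nitrogen would hand H8 to O5, while its carbonyl oxygen O3 would take H1 from N1. The two transfers should be uneven. The forecaster reasoned that the bare alkoxide would be far more basic than the pyridone nitrogen. H8 should then lie strongly towards O5 in the reactant, and it should have largely moved across at the saddle point. The O5-H8 distance there should be only modestly longer than a normal hydroxyl bond. The forecaster argued that the carbonyl oxygen would become a good acceptor only once the pyridone had given up H8. H1 should therefore be less advanced at the saddle point, with H1-O3 clearly longer than a finished bond.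

Both geometries and energies come from OrbMol v2, which is a neural network potential. Numbers mean gas-phase electronic energy, counted from the starting minimum; at the start of the path the molecules form one complex.

How high does the saddle point stand? The calculation finds a barrier that comes to 5.7 kcal/mol. The blind guess of 2.5 kcal/mol for the barrier lies 3.2 kcal/mol under the calculated value. Just one starting conformer and arrangement of the partners was followed.

The geometry of the saddle point is the next question. The Wiberg bond orders stem from GFN2-xTB. The proton H8 comes up for discussion here. For the bond to the pyridone nitrogen, the computation shows N8-H8 at 1.05 Å at the path's reactant end, and the saddle point shows N8-H8 measuring 1.45 Å in the transition structure. The same structure carries an N8-H8 bond order of 0.25 beside an O5-H8 bond order of 0.60. The new bond to O5 appears as O5-H8 measuring 0.99 Å at the product end. Beside that stands O5-H8 measuring 1.08 Å at the saddle point. The forecast of 1.10 Å for O5-H8 is 0.02 Å longer than the calculated value.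

Among the bonds between heavy atoms, the saddle point carries a C4-O5 bond order of 1.09 and an O3-C2 bond order of 1.33.

The proton H1 remains. For the bond to N1, the computed geometry has an N1-H1 distance of 1.04 Å at the reactant end, and the saddle point has N1-H1 measuring 1.14 Å at the saddle point. N8-H8 at the saddle, 1.45 Å, is longer than N1-H1, 1.14 Å. The two bonds around H1 carry an N1-H1 bond order of 0.63 at the saddle point and an H1-O3 bond order of 0.25. The hydroxyl group of the hydroxypyridine shows H1-O3 at 0.99 Å in the path's last minimum. Set against it is H1-O3 measuring 1.43 Å in the transition structure. The forecast of 1.35 Å for H1-O3 is 0.08 Å shorter than the calculated value. The potential imitates ωB97M-V in def2-TZVPD. One shift fitted to DFT on like steps lowered the energy of the saddle point by three tenths of a kcal/mol. Electronic energies hold no zero-point energy, and a hydrogen moves in this step. The drawing leaves out a hydrogen bond from a hydroxyl hydrogen of the substrate to O3, present at the start and at the saddle point.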